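Which number do I quote as the barrier for this step?

That is a fair thing to ask, and the answer takes a few stops, so let us begin with the drawing: `CC[C@@:6](C)([C:5](=[O:7])[O-:9])[N+:2](=[O:1])[O-:10]>>CC/[C:6](C)=[N+:2](\[O-:1])[O-:10].[C:5](=[O:7])=[O:9]`. On the left, C6 carries four groups: an ethyl group, a methyl group, the carboxylate carbon C5 and the nitro nitrogen N2. C5 bears O7 and O9, with the formal negative charge on O9. N2 bears O1 and O10, with a positive charge on N2 and a negative charge on O10. On the right, C5 and its two oxygens stand apart as carbon dioxide. The bond that breaks is C5-C6. O9-C5 rises to a double bond, C6-N2 rises to a double bond, and N2-O1 drops to a single bond.

The step drawn here, read from left to right, is a loss of carbon dioxide from a nitroacetate anion.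

Three things are open. How high is the saddle point between the two ends? Does that height change with the kind of energy you quote? And from which point is it counted?

We need one convention before any number: what follows is electronic energy at ωB97M-V/def2-TZVP on geometries from B3LYP-D3(BJ)/ma-def2-SVP (with p functions on hydrogen) in a conductor-like polarizable continuum model of water, with each barrier counted from the reactant at its lowest located minimum, wherever nothing else is named; the geometries were optimised in that medium too. On that footing, the calculation finds a barrier of 19.8 kcal/mol above the reactant at its lowest located minimum, in electronic energy at ωB97M-V/def2-TZVP//B3LYP-D3(BJ)/ma-def2-SVP (with p functions on hydrogen) in a conductor-like polarizable continuum model of water.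

Now take the kinds of energy one at a time. With zero-point energy, the step has a barrier of 17.8 kcal/mol above the reactant at its lowest located minimum, in electronic energy with zero-point energy at ωB97M-V/def2-TZVP//B3LYP-D3(BJ)/ma-def2-SVP (with p functions on hydrogen) in a conductor-like polarizable continuum model of water. Enthalpy comes next, with a barrier of 18.1 kcal/mol above the reactant at its lowest located minimum, in enthalpy at ωB97M-V/def2-TZVP//B3LYP-D3(BJ)/ma-def2-SVP (with p functions on hydrogen) in a conductor-like polarizable continuum model of water.

The free energy of activation is the difference in free energy between the saddle point and the reactant from which the step sets out. Here the step has a barrier of 17.1 kcal/mol above the reactant at its lowest located minimum, in free energy (harmonic, 1 atm) at ωB97M-V/def2-TZVP//B3LYP-D3(BJ)/ma-def2-SVP (with p functions on hydrogen) in a conductor-like polarizable continuum model of water. The treatment of the low modes brings a barrier of 17.2 kcal/mol above the reactant at its lowest located minimum, in free energy (low modes after Grimme, 1 atm) at ωB97M-V/def2-TZVP//B3LYP-D3(BJ)/ma-def2-SVP (with p functions on hydrogen) in a conductor-like polarizable continuum model of water. The other standard state comes with a barrier of 17.1 kcal/mol above the reactant at its lowest located minimum, in free energy (harmonic, 1 M) at ωB97M-V/def2-TZVP//B3LYP-D3(BJ)/ma-def2-SVP (with p functions on hydrogen) in a conductor-like polarizable continuum model of water and with a barrier of 17.2 kcal/mol above the reactant at its lowest located minimum, in free energy (low modes after Grimme, 1 M) at ωB97M-V/def2-TZVP//B3LYP-D3(BJ)/ma-def2-SVP (with p functions on hydrogen) in a conductor-like polarizable continuum model of water.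

Now for the starting point. So far, every barrier has been counted from the zero named in our convention. The reactant end of the path is a minimum of its own, and a barrier can start there too. The step then has a barrier of 19.8 kcal/mol above the minimum at the reactant end of the path, in electronic energy at ωB97M-V/def2-TZVP//B3LYP-D3(BJ)/ma-def2-SVP (with p functions on hydrogen) in a conductor-like polarizable continuum model of water.

Where does the step lead?

The path has a reaction energy of 10.7 kcal/mol between the minima at the two ends of the path, in electronic energy at B3LYP-D3(BJ)/ma-def2-SVP (with p functions on hydrogen) in a conductor-like polarizable continuum model of water.

The path also has a reaction energy of 13.1 kcal/mol between the minima at the two ends of the path, in electronic energy at ωB97M-V/def2-TZVP//B3LYP-D3(BJ)/ma-def2-SVP (with p functions on hydrogen) in a conductor-like polarizable continuum model of water.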